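`COc1ccc([C:1]#[N+:4][O-:8])cc1.N#C[C:3]#[C:2]C#N`

We start with a ring of five atoms on the board: C1, N4, O8, C2 and C3. Three of them come from one partner and two from the other, and the whole step is written `COc1ccc([C:1]#[N+:4][O-:8])cc1.N#C[C:3]#[C:2]C#N>>COc1ccc(-[c:1]2[n:4][o:8][c:2](C#N)[c:3]2C#N)cc1`. The step drawn here, read from left to right, is a 1,3-dipolar cycloaddition of a nitrile oxide to an alkyne.

Let us go round the left side. One partner, `COc1ccc([C:1]#[N+:4][O-:8])cc1`, has a benzene ring with a methoxy group, and opposite that group sits C1. C1 is joined by a triple bond to N4, and N4 carries O8; N4 bears the formal plus charge, O8 the formal minus charge. The other partner, `N#C[C:3]#[C:2]C#N`, is a short chain: C3 and C2 are joined by a triple bond, and each of these two carbons carries a cyano group.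

Now the right side, `COc1ccc(-[c:1]2[n:4][o:8][c:2](C#N)[c:3]2C#N)cc1`. C1 still holds the benzene ring, and C3 and C2 still hold their cyano groups, but our atoms now close on themselves, going round as C1, N4, O8, C2, C3. Two bonds form, C1-C3 and O8-C2. Every heavy atom on the left turns up on the right. Those two new bonds are our subject from here on.

A word on conventions: the level is B3LYP-D3(BJ)/def2-SVP in the gas phase, the energies are given in electronic energy and a barrier is counted from the complex of the two partners, unless something else is named. Also, by bond order is meant the Wiberg bond order in the IAO basis.

Where on the way from the left side to the right does the transition state lie? The transition state comes at 31% of the stretch of the path in which the bonds change. How high does it stand? The climb comes out as a barrier of 13.2 kcal/mol above the complex of the two partners, in electronic energy at B3LYP-D3(BJ)/def2-SVP in the gas phase. Beside it we write a barrier of 13.7 kcal/mol above the complex of the two partners, in electronic energy at ωB97M-V/def2-TZVP//B3LYP-D3(BJ)/def2-SVP in the gas phase.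

Our eyes go to C1-C3 and O8-C2 at that point: once 31% of the stretch of the path in which the bonds change lies behind, the electronic energy at B3LYP-D3(BJ)/def2-SVP in the gas phase has come to 13.2 kcal/mol above the complex of the two partners; C1-C3 measures 2.27 Å (bond order 0.24), O8-C2 measures 2.14 Å (0.25). How far have the two forming bonds come there? At the transition state the two forming bonds stand, on average, at 20% of their change in bond order; under 40% counts as early and over 60% as late, so it is early; the per cent of the stretch measures something else, the place on the way. The path runs in one stage.

Then we turn once more to the atoms C1, C3, O8 and C2: once 77% of the stretch of the path in which the bonds change lies behind, the electronic energy at B3LYP-D3(BJ)/def2-SVP in the gas phase has come to 20.2 kcal/mol below the complex of the two partners; C1-C3 measures 1.72 Å (bond order 0.90), O8-C2 measures 1.69 Å (0.81). At 77% of that stretch the path is not yet at its end: the energy there lies 47.7 kcal/mol above the minimum at the product end of the path. For the whole step the calculation gives a reaction energy of -67.9 kcal/mol between the minima at the two ends of the path, in electronic energy at B3LYP-D3(BJ)/def2-SVP in the gas phase. This step's reaction energy is better taken from ωB97M-V/def2-TZVP, which on the same geometries gives -77.9 kcal/mol.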